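The forecaster had the structures and the list of bonds that change in front of it, and no number from any calculation. The step as drawn is `COC(OC)[C@:1]1(C)[CH:9]=[CH:3][CH2:5][S:8]1(=O)=O>>COC(OC)/[C:1](C)=[CH:9]\[CH:3]=[CH2:5].O=[S:8]=O`. As drawn, from left to right, this step is a cheletropic loss of sulfur dioxide from a 3-sulfolene to a diene.

What can be read off the drawing? The ring of the reactant has five members. S8 carries two oxygens and is bonded to C1 and to C5. C1 bears a methyl group and a dimethoxymethyl group, and C5 is a ring methylene carbon. C1-S8 and C5-S8 must both break. C1-C9 rises to a double bond, C3-C5 rises to a double bond, and C9-C3 drops to a single bond. The drawing leaves three things open: the lengths of the two breaking bonds at the saddle point, the place of that point on the path, and the height of the barrier.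

The forecaster reasoned that a tertiary carbon-sulfur bond would be weaker than the primary one at C5. It argued that the substituents on C1 should stabilise any radical or allylic character there. From this it expected C1-S8 to be stretched much more than C5-S8 at the saddle point. The forecaster thought that the ring should lose some energy on opening at C1, and it concluded that the barrier would be a little below that of the bare ring. The forecaster judged that the electronic energy of the reaction would be uphill, so the transition state would not be early. The forecaster assumed that the bonds to sulfur would be only moderately extended, and it called the position central.

What has to be known first is the starting geometry, and the reactant has a C1-S8 distance of 1.89 Å at the reactant end of the path and a C5-S8 distance of 1.84 Å. Is there a true saddle point between the two sides? The calculation locates one with a single imaginary frequency of 281i cm-1, and along the path the bonds change in one stage.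

Take C1-S8: the optimised structure has a C1-S8 distance of 2.29 Å at the transition state. The forecast of 2.55 Å for C1-S8 was 0.26 Å too long. For the other bond to sulfur, the same structure has a C5-S8 distance of 2.49 Å. The forecast of 2.30 Å for C5-S8 was 0.19 Å too short. How does the motion over the saddle point divide between the two? C1-S8 makes up 41% of the stretching of the two breaking bonds in the imaginary mode, and C5-S8 makes up 59% of the stretching of the two breaking bonds in the imaginary mode.

Lengths alone leave open how much bonding remains, and that needs a measure: by bond order is meant the Wiberg bond order in the IAO basis, by charge the IAO charge, at B3LYP-D3(BJ)/def2-SVP. The sulfur bonds appear as C1-S8 with a bond order of 0.34 at the transition state and C5-S8 with a bond order of 0.26. The carbon chain shows C1-C9 with a bond order of 1.32, C3-C5 with a bond order of 1.45 and C9-C3 with a bond order of 1.48. C1-S8 has made 54% of its change in bond order, and C5-S8 has made 66% of its change in bond order. The two breaking bonds have made 60% of their change in bond order on average, with a synchronicity of 0.90 at the transition state. As to the place of the saddle point on the path, the blind forecast that the transition state would be central holds: the saddle point is central.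

Where does the charge sit meanwhile? The calculation has S8 with a charge of 1.88 e at the reactant end of the path, C1 with a charge of -0.15 e and C5 with a charge of -0.43 e. The same three atoms then appear as S8 with a charge of 1.46 e at the transition state, C1 with a charge of -0.05 e and C5 with a charge of -0.29 e.

That leaves the energies, and they need a convention: energies are given in electronic energy at ωB97M-V/def2-TZVP//B3LYP-D3(BJ)/def2-SVP in the gas phase, unless something else is named, and a barrier is counted from the reactant at its lowest located minimum. What separates the two sides? Here the calculation places a reaction energy of 18.7 kcal/mol in electronic energy between the separate, relaxed molecules of the two sides at ωB97M-V/def2-TZVP//B3LYP-D3(BJ)/def2-SVP in the gas phase. And how high is the climb to the saddle point? The step has a 37.9 kcal/mol barrier in electronic energy above the reactant at its lowest located minimum at ωB97M-V/def2-TZVP//B3LYP-D3(BJ)/def2-SVP in the gas phase. The blind forecast of 31.0 kcal/mol for the barrier in electronic energy above the reactant at its lowest located minimum at ωB97M-V/def2-TZVP//B3LYP-D3(BJ)/def2-SVP in the gas phase was 6.9 kcal/mol too low.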